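Student: What happens in `CC(=O)[N-:6]/[N+:4](C)=[N:8]/C.C[CH:2]=[CH2:7]>>CC(=O)[N:6]1[N:4](C)[N:8](C)[CH2:7][C@H:2]1C`, and what barrier belongs to it?

Tutor: Two bonds have to be made, N8-C7 and N6-C2. The step drawn here, read from left to right, is a 1,3-dipolar cycloaddition of an azimine to an alkene. The azimine is a chain of three nitrogen atoms, N6, N4 and N8. N6 is the end with the formal negative charge, and it carries an acetyl group. N4 is the middle atom, with the formal positive charge and a methyl group, and a double bond joins it to N8. N8 is the other end of the chain and carries a methyl group of its own. The alkene is propene: C2 bears a methyl group and one hydrogen, C7 is the methylene end, and the double bond joins the two. N8-N4 drops to a single bond, and C7-C2 drops to a single bond. What is new in the product is a five-membered ring of three nitrogen atoms and two carbon atoms, with formal charges on none of its atoms: N6 bears the acetyl group, N4 and N8 a methyl group each, C7 two hydrogens, and C2, now a stereocentre, a methyl group and one hydrogen.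

The two barriers told here count from the separated molecules; in this class two molecules meet at the saddle point; all at B3LYP-D3(BJ)/def2-SVP, geometries and harmonic frequencies too, as ideal gases at 298.15 K and 1 atm each. The transition state computed for this step is the exo one. To the electronic barrier are added the changes in zero-point energy and thermal enthalpy and the entropy term, which is minus the temperature times the change in entropy. The electronic barrier of this step, 6.5 kcal/mol, becomes 21.9 kcal/mol in free energy: the correction amounts to +15.4 kcal/mol. The entropy term alone comes to +14.4 kcal/mol: at the saddle point two molecules move as one unit, and free motion has turned into vibration. In the 198 steps counted for this class the median correction is +15.4 kcal/mol, four in five from +14.1 kcal/mol to +16.4 kcal/mol; this step's correction lies inside that range. Adding 15.4 kcal/mol to the electronic barrier of each of these steps gave the one in free energy to within 1.3 kcal/mol in at least four cases in five: the margin to keep. Checked on this step itself: 21.9 kcal/mol from the rule, 21.9 kcal/mol from the calculation, a distance of 0.0 kcal/mol, inside the margin.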